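`C[C@@:3]12[C@H](C=O)[C@@H](C(F)(F)F)[C@@H:9]([N:1]=[N:5]1)[N:7]=[N:6]2`

C3 carries a methyl group and stands next to the ring carbon bearing the aldehyde group, while C9 carries a hydrogen and stands next to the ring carbon bearing the trifluoromethyl group. These two bridgehead carbons are joined by three bridges: the two-carbon bridge with those substituents, the azo bridge N1-N5 and the azo bridge N6-N7. Across the step `C[C@@:3]12[C@H](C=O)[C@@H](C(F)(F)F)[C@@H:9]([N:1]=[N:5]1)[N:7]=[N:6]2>>C[C:3]1=[N:5][N:1]=[CH:9][C@H](C(F)(F)F)[C@H]1C=O.[N:7]#[N:6]`, C3-N6 and N7-C9 break. N6-N7 rises to a triple bond and leaves as dinitrogen, C3-N5 and C9-N1 rise to double bonds, and N1-N5 drops to a single bond.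

From these structures one would expect an easy extrusion. The forecaster reasoned that the departing dinitrogen should bring a very strong triple bond. It argued that the two carbon-nitrogen bonds at the bridgeheads should be weak to begin with and should weaken further as the cage flattened. The forecaster judged that the substituents would matter little, so the barrier should be low. The forecaster expected a strongly negative reaction energy, with the formation of dinitrogen and the loss of the cage as the main contributions.

For this discussion, barriers are counted from the reactant at its lowest located minimum; unless something else is named they are given in electronic energy, in the gas phase, at ωB97M-V/def2-TZVP//B3LYP-D3(BJ)/def2-SVP. The calculation arrives at a barrier in electronic energy above the reactant at its lowest located minimum at ωB97M-V/def2-TZVP//B3LYP-D3(BJ)/def2-SVP in the gas phase that comes to 11.6 kcal/mol for this extrusion. Against that figure, the blind forecast of 12.0 kcal/mol for the barrier in electronic energy above the reactant at its lowest located minimum at ωB97M-V/def2-TZVP//B3LYP-D3(BJ)/def2-SVP in the gas phase came out 0.4 kcal/mol too high, which counts as a hit. For the overall step, the calculation finds a reaction energy in electronic energy between the separate, relaxed molecules of the two sides at ωB97M-V/def2-TZVP//B3LYP-D3(BJ)/def2-SVP in the gas phase that comes to -37.0 kcal/mol. The blind forecast of -50.0 kcal/mol for the reaction energy in electronic energy between the separate, relaxed molecules of the two sides at ωB97M-V/def2-TZVP//B3LYP-D3(BJ)/def2-SVP in the gas phase came out 13.0 kcal/mol too low.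

One molecule stands on the left of the reaction arrow, and the path leading up from it ends in a minimum of its own. A count from there yields a barrier in electronic energy above the minimum at the reactant end of the path at ωB97M-V/def2-TZVP//B3LYP-D3(BJ)/def2-SVP in the gas phase that comes to 11.6 kcal/mol.

What remains is the level of theory, with the geometries left in place: the barrier in electronic energy above the reactant at its lowest located minimum in the gas phase, always with the saddle point and the minima on both sides as optimised at B3LYP-D3(BJ)/def2-SVP, comes to 8.8 kcal/mol at B3LYP-D3(BJ)/def2-SVP, 7.3 kcal/mol at B3LYP-D3(BJ)/def2-TZVP, 10.4 kcal/mol at M06-2X/6-311+G(d,p), 11.0 kcal/mol at PBE0-D3(BJ)/def2-TZVP and 11.6 kcal/mol at ωB97M-V/def2-TZVP. Taking the shifts one at a time, in electronic energy in the gas phase, the change from B3LYP-D3(BJ)/def2-SVP to B3LYP-D3(BJ)/def2-TZVP//B3LYP-D3(BJ)/def2-SVP lowers the barrier, counted from the reactant at its lowest located minimum, by 1.5 kcal/mol. Next in the series, in electronic energy in the gas phase, the change from B3LYP-D3(BJ)/def2-SVP to M06-2X/6-311+G(d,p)//B3LYP-D3(BJ)/def2-SVP raises the barrier, counted from the reactant at its lowest located minimum, by 1.6 kcal/mol. The third comparison completes the set: in electronic energy in the gas phase, the change from B3LYP-D3(BJ)/def2-SVP to PBE0-D3(BJ)/def2-TZVP//B3LYP-D3(BJ)/def2-SVP raises the barrier, counted from the reactant at its lowest located minimum, by 2.2 kcal/mol.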